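`COC(OC)[C:4]1=[C:5](C)[CH2:6][S:2](=O)(=O)[CH2:7]1`

What becomes of the bonds C6-S2 and C7-S2 in `COC(OC)[C:4]1=[C:5](C)[CH2:6][S:2](=O)(=O)[CH2:7]1>>COC(OC)[C:4]([C:5](C)=[CH2:6])=[CH2:7].O=[S:2]=O`, and how high is the barrier?

As drawn, from left to right, this step is a cheletropic loss of sulfur dioxide from a 3-sulfolene to a diene.

Both of the bonds you name break, C6-S2 and C7-S2, and three further bonds change their order. To place those three, look at the reactant. It is a ring of five atoms: S2, C6, C5, C4 and C7. S2 carries two doubly bonded oxygen atoms, and its two ring neighbours, C6 and C7, are methylene carbons with two hydrogens each. C6 is bonded to C5, and C7 is bonded to C4. Between C5 and C4 stands the one carbon-carbon double bond of the ring.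

The two ends of that double bond carry different groups. C5 bears a methyl group. C4 bears a dimethoxymethyl group, a carbon with one hydrogen and two methoxy groups on it. The two methylene carbons are therefore different as well: C6 is the neighbour of the methyl-bearing carbon, and C7 is the neighbour of the carbon with the dimethoxymethyl group.

Now the carbon skeleton. C5-C4 drops to a single bond. C6-C5 rises to a double bond, and C4-C7 rises to a double bond. No atoms have to be joined that are unjoined in the reactant: the chain of C6, C5, C4 and C7 already stands in the ring as drawn, and it stays intact.

What is new on the right is an open-chain diene, with its double bonds at C6-C5 and C4-C7 and a single bond between C5 and C4. C6 and C7 are now methylene ends, each bonded to one carbon. The ring is gone, and S2 stands apart with its two oxygen atoms as sulfur dioxide.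

Counted from the reactant at its lowest located minimum; in this class one molecule passes through the saddle point; all at B3LYP-D3(BJ)/def2-SVP, geometries and harmonic frequencies too, as an ideal gas at 298.15 K and 1 atm.

From electronic to Gibbs free energy a barrier adds three changes: zero-point energy, thermal enthalpy, and entropy times minus the temperature.

In electronic energy 19.6 kcal/mol, in free energy 17.3 kcal/mol: this reaction's correction comes to -2.3 kcal/mol.

The entropy term alone comes to -0.7 kcal/mol: a single molecule keeps its translation and nearly all its rotation on the way to the saddle point.

Four in five of 488 counted reactions of the class show a correction from -3.3 kcal/mol to -1.8 kcal/mol, median -2.6 kcal/mol; here it lies inside that range.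

Taking 2.6 kcal/mol off the electronic barrier of each of these reactions gave the one in free energy to within 0.8 kcal/mol in at least four cases in five: the margin to keep.

What the median correction gives here, 17.0 kcal/mol, misses the computed 17.3 kcal/mol by 0.3 kcal/mol: inside the margin. This step's electronic barrier is better taken from ωB97M-V/def2-TZVP, which on the same geometries gives 34.1 kcal/mol.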